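A: The bonds come first, in this step: `CC(C)(C)O[C:8]1=[CH:1][C@H:7](C)[O:4]1>>CC(C)(C)O[C:8](/[CH:1]=[CH:7]/C)=[O:4]`. O4-C7 breaks, and no new bond forms between atoms that were apart.

B: Breaking it opens the four-membered ring of O4, C7, C1 and C8. What becomes of the bonds that stay?

A: C8-C1 drops to a single bond. C1-C7 rises to a double bond. O4-C8 rises to a double bond. The tert-butoxy group stays on C8 and the methyl group on C7. The step drawn here, read from left to right, is a four-electron ring opening of a 2H-oxete.

B: Where does the geometry come from?

A: The saddle point and the minima on both sides were optimised at B3LYP-D3(BJ)/def2-SVP, and every other level here is a single point on those geometries.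

B: Two questions, then. How high is the barrier at that level, and what do the other levels give on those geometries?

A: Energies are given in electronic energy at B3LYP-D3(BJ)/def2-SVP in the gas phase, unless something else is named, and a barrier is counted from the reactant at its lowest located minimum. This step carries a 17.7 kcal/mol barrier in electronic energy above the reactant at its lowest located minimum at B3LYP-D3(BJ)/def2-SVP in the gas phase.

B: Keep the functional and swap the basis set: what then?

A: That single point gives a 17.2 kcal/mol barrier in electronic energy above the reactant at its lowest located minimum at B3LYP-D3(BJ)/6-31G(d)//B3LYP-D3(BJ)/def2-SVP in the gas phase.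

B: And the other functional, with its own basis set?

A: Here the calculation finds a 23.0 kcal/mol barrier in electronic energy above the reactant at its lowest located minimum at M06-2X/def2-TZVP//B3LYP-D3(BJ)/def2-SVP in the gas phase.

B: And the reaction energies?

A: The step comes with a reaction energy of -41.9 kcal/mol in electronic energy between the separate, relaxed molecules of the two sides at B3LYP-D3(BJ)/def2-SVP in the gas phase. Swapping the basis set gives a reaction energy of -42.1 kcal/mol in electronic energy between the separate, relaxed molecules of the two sides at B3LYP-D3(BJ)/6-31G(d)//B3LYP-D3(BJ)/def2-SVP in the gas phase. The last single point gives a reaction energy of -38.4 kcal/mol in electronic energy between the separate, relaxed molecules of the two sides at M06-2X/def2-TZVP//B3LYP-D3(BJ)/def2-SVP in the gas phase.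

B: Now the shifts in the barrier, taken in the same order?

A: Set against B3LYP-D3(BJ)/def2-SVP, B3LYP-D3(BJ)/6-31G(d)//B3LYP-D3(BJ)/def2-SVP moves the barrier, counted from the reactant at its lowest located minimum, by 0.4 kcal/mol, which counts as about the same, both in electronic energy in the gas phase.

B: And the last level?

A: Set against B3LYP-D3(BJ)/def2-SVP, M06-2X/def2-TZVP//B3LYP-D3(BJ)/def2-SVP raises the barrier, counted from the reactant at its lowest located minimum, by 5.3 kcal/mol, both in electronic energy in the gas phase.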